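What can be read off the drawings before any number is asked for? The methyl member is `C[C:4](/[N:2]=[C:3](\C)N)=[C:5](C)C` and the hydrogen member is `C[C:5](C)=[CH:4]/[N:2]=[C:3](\C)N`. In each, C5 bears two methyl groups, C3 bears a methyl and an amino group, and the chain between them runs through C4 and N2. The drawn products, `C[C:4]1=[N:2][C:3](C)(N)[C:5]1(C)C` and `C[C:5]1(C)[CH:4]=[N:2][C:3]1(C)N`, each hold a ring of four atoms. C3-C5 forms, C4-C5 drops to a single bond, C4-N2 rises to a double bond, and C3-N2 drops to a single bond. The one thing varied is the group on C4. C4 is bonded to C5, one end of the new bond, and takes no new partner itself.

What would a reader expect who has only these drawings? The forecaster reasoned that the group on C4 would act only through its size and a slight electron donation. It pictured the methyl on C4 pressed against a neighbouring methyl on C5 in the reactant. It expected that this pressure would be partly released at the saddle point, where the ring angle at C4 should close and the outer angle should open. The forecaster thought that the methyl would also support the growing double bond between C4 and N2. Both effects should help the methyl member, and the forecaster judged that the difference would be small, mistakenly taking the group to be remote from the new bond, though it sits on the atom next to that bond's C5 end.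

A barrier needs a convention before it can be quoted: barriers are counted from the reactant as the data set optimised it on its own; unless something else is named they are given in electronic energy, in the gas phase, at B3LYP-D3/TZVP. The energies are the RGD1 data set's own, at B3LYP-D3/TZVP; the set assigned each saddle point to its reaction with a trained classifier and reports no path followed from any of them at a DFT level; bond orders and charges are ours, at B3LYP-D3(BJ)/def2-SVP on the data set's geometries. On which member it is: the blind forecast that the methyl member would have the lower barrier holds: the barrier in electronic energy at B3LYP-D3/TZVP in the gas phase (above the reactant as the data set optimised it on its own) for the methyl member, 39.6 kcal/mol, is lower than that for the hydrogen member, 46.2 kcal/mol. The size of the difference is a separate question, and the blind forecast of 2.0 kcal/mol for the gap by which the methyl member would lie below the other, both barriers taken in electronic energy at B3LYP-D3/TZVP in the gas phase (above the reactant as the data set optimised it on its own), came out 4.6 kcal/mol too small. Set member against member, the barrier in electronic energy at B3LYP-D3/TZVP in the gas phase (above the reactant as the data set optimised it on its own) of the methyl member lies 6.6 kcal/mol below that of the hydrogen member.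

What has to be known next is what each saddle point looks like. The bond to ask about is the new one, with the varied group standing next to its C5 end. In the optimised structures, C3-C5 at the transition state of the hydrogen member, 2.14 Å, and that bond at the transition state of the methyl member, 2.16 Å, are about the same. Where does each saddle point stand between its two sides? By the calculation's own classification, the transition state is central in both members. That leaves the product side of the step, where the group on C4 sits on the ring itself. Computed for both, the reaction energy in electronic energy at B3LYP-D3/TZVP in the gas phase (between the molecules of the two sides, each as the data set optimised it on its own) for the methyl member, 14.4 kcal/mol, is lower than that for the hydrogen member, 23.2 kcal/mol.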